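In `COc1ccc([C:6]#[C:8][CH2:7][O:4][S@:2](C)=O)cc1` a 4-methoxyphenyl group sits on C6, one end of the alkyne; in `C[S@:2](=O)[O:4][CH2:7][C:8]#[C:6]c1ccccc1` a phenyl group sits on the same carbon, and nothing else differs. The other alkyne carbon, C8, is bonded to the methylene carbon C7, which carries O4, and O4 is bonded to S2, a sulfur with a methyl group and a second oxygen. The step is drawn as `COc1ccc([C:6]#[C:8][CH2:7][O:4][S@:2](C)=O)cc1>>COc1ccc([C:6](=[C:8]=[CH2:7])[S@@:2](C)(=O)=[O:4])cc1`. C6-S2 forms and C7-O4 breaks, and the product is an allene running through C6, C8 and C7, with two oxygens on sulfur. The reacting atoms form a ring of five atoms at the transition state. The changed group thus stands directly on an atom that gains a bond.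

From these structures the forecaster expected the carbon-oxygen bond at C7 to break ahead of bond formation at C6. That imbalance should leave C6 electron poor, with some cationic character. The forecaster reasoned that the methoxy group could pass this positive charge through the ring onto its oxygen, whereas a plain phenyl group would offer only ordinary aryl stabilization. The forecaster assumed that the reactant would gain little from the methoxy group. The forecaster concluded that the 4-methoxyphenyl member should have the lower barrier, and it guessed a size for the gap.

What follows is electronic energy at ωB97M-V/def2-TZVP on geometries from B3LYP-D3(BJ)/def2-SVP in the gas phase wherever nothing else is named, with each barrier counted from the reactant at its lowest located minimum. The blind forecast that the 4-methoxyphenyl member would have the lower barrier does not hold: the barrier in electronic energy above the reactant at its lowest located minimum at ωB97M-V/def2-TZVP//B3LYP-D3(BJ)/def2-SVP in the gas phase for the 4-methoxyphenyl member, 34.9 kcal/mol, is higher than that for the phenyl member, 28.6 kcal/mol. As for the size of the gap, the blind forecast of 2.0 kcal/mol for the gap by which the 4-methoxyphenyl member would lie below the other, both barriers taken in electronic energy above the reactant at its lowest located minimum at ωB97M-V/def2-TZVP//B3LYP-D3(BJ)/def2-SVP in the gas phase, came out 8.3 kcal/mol too large. In the calculation, the barrier in electronic energy above the reactant at its lowest located minimum at ωB97M-V/def2-TZVP//B3LYP-D3(BJ)/def2-SVP in the gas phase of the 4-methoxyphenyl member lies 6.3 kcal/mol above that of the phenyl member.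

The group stands on C6. The bond to ask about next is C6-S2. In the optimised structures, C6-S2 at the transition state of the phenyl member, 1.96 Å, is shorter than that bond at the transition state of the 4-methoxyphenyl member, 2.39 Å. The other bond on the list of those that form or break is C7-O4. Here C7-O4 at the transition state of the 4-methoxyphenyl member, 1.97 Å, is longer than that bond at the transition state of the phenyl member, 1.63 Å.

The bond orders are of Wiberg's kind, in the IAO basis, at B3LYP-D3(BJ)/def2-SVP. How far have the two bonds come? The mean share of their change in bond order that the two forming and breaking bonds have made at the transition state of the phenyl member, 55%, is larger than that at the transition state of the 4-methoxyphenyl member, 46%. Within each member, at the transition state of the phenyl member, C6-S2 is further along than C7-O4, and at the transition state of the 4-methoxyphenyl member, C6-S2 is less advanced than C7-O4. The forecast that C7-O4 would break ahead of bond formation at C6 thus does not hold for the phenyl member. On how evenly the two bonds change, the synchronicity at the transition state of the 4-methoxyphenyl member, 0.79, is larger than that at the transition state of the phenyl member, 0.51. Along the path, the transition state is central in both members.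

For the step as a whole, the reaction energy in electronic energy between the separate, relaxed molecules of the two sides at ωB97M-V/def2-TZVP//B3LYP-D3(BJ)/def2-SVP in the gas phase for the phenyl member, -10.9 kcal/mol, and that for the 4-methoxyphenyl member, -10.7 kcal/mol, are about the same. The method of the geometries supplies a second pair of barriers: the barrier in electronic energy above the reactant at its lowest located minimum at B3LYP-D3(BJ)/def2-SVP in the gas phase for the phenyl member, 34.0 kcal/mol, and that for the 4-methoxyphenyl member, 34.4 kcal/mol, are about the same.

Does the barrier go along with the C6-S2 distance at the transition state?

In this pair the lower barrier in electronic energy above the reactant at its lowest located minimum at ωB97M-V/def2-TZVP//B3LYP-D3(BJ)/def2-SVP in the gas phase goes with the shorter C6-S2 distance at the transition state.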